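Start with what is drawn. The amine `C=C(C)C(C)[NH:2]C` is a secondary amine: N2 carries a methyl group, the hydrogen H2, and a carbon that bears a methyl group of its own and an isopropenyl group. The alkene sits one carbon away from N2 and takes no part in the step. The partner is dinitrogen, `[N:5]#[N:6]`, with nothing on N5 or N6 but each other. The product `[H]/[N:6]=[N:5]\[N:2](C)C(C)C(=C)C` has a chain of three nitrogens. To get there, N2-N5 forms, N6-H2 forms, and N2-H2 breaks, while the triple bond of the partner is drawn as a double bond in the product. The four reacting atoms N2, N5, N6 and H2 close a ring of four atoms at the transition state.

What would one expect from these structures alone? The forecaster reasoned that dinitrogen is about as unwilling a partner as one can pick, with a strong triple bond and nowhere good for the amine lone pair to go. The alkyl groups on N2 were expected to help the nucleophile only slightly. The forecaster thought that the product would lie high above the starting pair, so the transition state should come late. It reasoned that the lone pair of N2 would have to bond to N5 and build charge on N6 before N6 could take up H2. The hydrogen transfer should then come afterwards in the same pass, giving two stages over one saddle. Adding the four-membered arrangement to the reluctance of the partner, the forecaster expected a very high barrier.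

Now the path itself. A word on conventions: what follows is electronic energy at B3LYP-D3(BJ)/def2-SVP in the gas phase wherever nothing else is named, with each barrier counted from the complex of the two partners. Also, by bond order is meant the Wiberg bond order in the IAO basis, by charge the IAO charge.

The place to look is the four-membered ring at the top of the climb, where H2 sits between its two nitrogens: at 19% of the stretch of the path in which the bonds change the electronic energy at B3LYP-D3(BJ)/def2-SVP in the gas phase is 87.5 kcal/mol above the complex of the two partners, with N6-H2 at 1.17 Å (bond order 0.60), N2-N5 at 1.97 Å (0.60), N2-H2 at 1.62 Å (0.30). On the position of this saddle, the blind forecast that the transition state would be late holds: judged by how far the bond changes have come, the transition state is late.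

How high is it? The path's own top corresponds to a barrier in electronic energy above the complex of the two partners at B3LYP-D3(BJ)/def2-SVP in the gas phase that comes to 87.5 kcal/mol. A single-point energy on the same geometry yields a barrier in electronic energy above the complex of the two partners at ωB97M-V/def2-TZVP//B3LYP-D3(BJ)/def2-SVP in the gas phase that comes to 98.6 kcal/mol. Regarding the height, the blind forecast of 65.0 kcal/mol for the barrier in electronic energy above the complex of the two partners at B3LYP-D3(BJ)/def2-SVP in the gas phase was 22.5 kcal/mol too low.

The next question is how the two bonds to H2 behave relative to one another. According to the computed bond orders, along the path N2-H2 and N6-H2 change together. As to the nitrogen-nitrogen bond set against the amine's bond to hydrogen, the blind forecast that N2-N5 would change before N2-H2 along the path has the numbers leaning against it: the bond orders at the transition state put N2-H2 ahead, though not by enough on every measure for a firm call.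

What remains is the run to the product end, where the thing to watch is the distance between N2 and N5 and the energy that is still left in the molecule: at 99% of the stretch of the path in which the bonds change the electronic energy at B3LYP-D3(BJ)/def2-SVP in the gas phase is 60.8 kcal/mol above the complex of the two partners, with N6-H2 at 1.05 Å (bond order 0.89), N2-N5 at 1.41 Å (1.06), N2-H2 at 2.25 Å (0.02).

The blind forecast that the path would run in two stages holds: the path runs in two stages through a single transition state, with no minimum between them.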